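`C[Si](C)(C)C[N:2]=[N+:3]=[N-:4].C[C:7]#[C:9]Br`

Student: How high is the barrier when this azide adds to the bromoalkyne, and what does the transition state look like?

Tutor: Let us begin with somebody who saw only the drawn structures and no number. The forecaster thought at once of a thermal addition that closes the ring in a single step. It reasoned that the methyl group on C7 and the bromine on C9 would do too little to the empty orbital of the alkyne to make it a willing partner. The forecaster judged that the silylmethyl arm on N2 would act as a plain alkyl group and would not change the character of the azide. The climb was expected to be the slow one of a simple internal alkyne. On the geometry, the forecaster argued that the cost should come from bending both linear molecules before much bonding has set in. The ring was thought to pay back only after closure, so the saddle point should come early, with both new contacts still long. The forecaster expected N4-C9 to be the shorter of the two, because it mistook the terminal nitrogen for the keener, more nucleophilic end (in an azide that is the substituted nitrogen) and thought the carbon bearing bromine should be the readier to receive it.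

Now to what can be read off the drawing, and then to the calculation. To fix the names, partner A is `C[Si](C)(C)C[N:2]=[N+:3]=[N-:4]`, which bears N2, N3 and N4, and partner B is `C[C:7]#[C:9]Br`, which bears C7 and C9. The whole change is `C[Si](C)(C)C[N:2]=[N+:3]=[N-:4].C[C:7]#[C:9]Br>>C[Si](C)(C)C[n:2]1[n:3][n:4][c:9](Br)[c:7]1C`. Two bonds form: N2-C7 is a new bond and N4-C9 is a new bond. With N3 between the two nitrogen ends, the reacting atoms make a ring of five at the transition state. The product `C[c:7]1[c:9](Br)[n:4][n:3][n:2]1C[Si](C)(C)C` carries the methyl group on C7, next to the nitrogen that bears the silylmethyl arm, and the bromine on C9.

Take the geometry of the saddle point, one contact at a time. The optimised structure has an N2-C7 distance of 2.23 Å at the transition state. On this contact, the forecast of 2.30 Å for N2-C7 came out 0.07 Å too long, which counts as a hit. The other end of the ring shows an N4-C9 distance of 2.20 Å. The forecast of 2.18 Å for N4-C9 came out 0.02 Å too short, which counts as a hit. For scale, the finished ring has an N2-C7 distance of 1.36 Å at the product end of the path and an N4-C9 distance of 1.35 Å.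

How far has the bonding come at the saddle point? A word on the measures comes before the answer: charges are IAO charges and bond orders are Wiberg bond orders in the IAO basis, at B3LYP-D3(BJ)/def2-SVP. In these terms, the bond order of N2-C7 at the transition state, 0.25, and that of N4-C9, 0.28, are about the same. The old multiple bonds are there as well: the saddle point has N2-N3 with a bond order of 1.48 at the transition state, N3-N4 with a bond order of 2.11 and C7-C9 with a bond order of 2.46. The two forming bonds have made 20% of their change in bond order on average. As for the place of the saddle point on the path, the blind forecast that the transition state would be early holds: the transition state is early. Charge moves between the two molecules as follows: partner A has given up 0.03 e of charge at the transition state.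

That leaves your question about the height. The convention comes before any energy: the level is ωB97M-V/def2-TZVP//B3LYP-D3(BJ)/def2-SVP in the gas phase and the energies are given in free energy (harmonic, 1 M), unless something else is named; a barrier is counted from the separated molecules. Across the whole reaction the calculation finds a -65.4 kcal/mol reaction energy in free energy (harmonic, 1 M) between the separate, relaxed molecules of the two sides at ωB97M-V/def2-TZVP//B3LYP-D3(BJ)/def2-SVP in the gas phase. The climb to the five-membered saddle point comes out as a barrier of 31.3 kcal/mol in free energy (harmonic, 1 M) above the separated molecules at ωB97M-V/def2-TZVP//B3LYP-D3(BJ)/def2-SVP in the gas phase. Set beside that number, the blind forecast of 29.0 kcal/mol for the barrier in free energy (harmonic, 1 M) above the separated molecules at ωB97M-V/def2-TZVP//B3LYP-D3(BJ)/def2-SVP in the gas phase came out 2.3 kcal/mol too low.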